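The forecaster's first thought was of a cyclic fragmentation. One molecule would fall apart at a carbon-carbon bond, and the other would act as a shuttle for hydrogen.

Which atoms take part? Here partner A is `[CH3:3][C:5](N)=[O:8]`, which bears C3, H3, C5 and O8, and partner B is `C=[CH:7][CH:10](N)[OH:6]`, which bears H6, O6, C7 and C10. In the drawn structures, H6 leaves O6 for O8, and H3 leaves C3 for C7, while C10-C7 breaks. C10-O6 rises to a double bond and C3-C5 rises to a double bond, while C5-O8 drops to a single bond. The products as drawn are `N[CH:10]=[O:6]`, `C=[CH2:7]` and `[CH2:3]=[C:5](N)[OH:8]`. Counted through O8, C5, C3, H3, C7, C10, O6 and H6, the reacting atoms form a ring of eight atoms at the transition state.

What should such a step cost? The forecaster thought the carbon-hydrogen bond at C3 would be only weakly activated by the neighbouring carbonyl. C7 was expected to be a poor acceptor of hydrogen. The forecaster argued that a hydrogen transfer between two carbons would demand stretched geometries. Partner A would end as its enol form, which was expected to lie above the amide. The whole step should therefore be endothermic. The forecaster concluded that these features would push the barrier up.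

What should the transition state look like? The forecaster inferred that it would be late on the carbon-hydrogen coordinate, since the enol would have to be nearly formed. C3-H3 should be strongly stretched there. The transfer between the two oxygens was thought to be the easier one. O6-H6 should be clearly stretched too. The forecaster judged the transition state as a whole to be late.

How high is the climb? Unless something else is named, an energy here is an electronic energy at ωB97M-V/def2-TZVP on geometries from B3LYP-D3(BJ)/def2-SVP in the gas phase, and a barrier is counted from the complex of the two partners. Now the calculation speaks: keeping the structures of the saddle point and of the minima on both sides as B3LYP-D3(BJ)/def2-SVP gave them, the barrier in electronic energy above the complex of the two partners in the gas phase is 57.6 kcal/mol at B3LYP-D3(BJ)/def2-SVP, 66.8 kcal/mol at M06-2X/def2-TZVP and 69.0 kcal/mol at ωB97M-V/def2-TZVP. The blind forecast of 44.0 kcal/mol for the barrier in electronic energy above the complex of the two partners at ωB97M-V/def2-TZVP//B3LYP-D3(BJ)/def2-SVP in the gas phase lies 25.0 kcal/mol under the calculated value. The step as a whole comes with a reaction energy of 14.2 kcal/mol in electronic energy between the minima at the two ends of the path at ωB97M-V/def2-TZVP//B3LYP-D3(BJ)/def2-SVP in the gas phase.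

What kind of point is this summit, and which motion crosses it? The saddle point has a single imaginary frequency of 1070i cm-1, and the path has a single stage. Within that mode, of the stretching of the several forming and breaking bonds in the imaginary mode, C3-H3 makes up 50%. The partner motion on the receiving carbon counts as well: of the stretching of the several forming and breaking bonds in the imaginary mode, C7-H3 makes up 40%.

How stretched is the bond that gives up H3? On the side of partner A the path runs from C3-H3 measuring 1.10 Å at the reactant end of the path to C3-H3 measuring 1.50 Å at the transition state. The forecast of 1.38 Å for C3-H3 is 0.12 Å shorter than the calculated value.

And the hydroxyl bond that gives up H6? On the side of partner B the path runs from O6-H6 measuring 0.98 Å at the reactant end of the path to O6-H6 measuring 1.06 Å at the transition state. The forecast of 1.18 Å for O6-H6 is 0.12 Å longer than the calculated value.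

What of the remaining bonds? The carbon-carbon link of partner B runs from C10-C7 measuring 1.52 Å at the reactant end of the path to C10-C7 measuring 2.13 Å at the transition state. Where the two hydrogens arrive, the optimised structure has C7-H3 measuring 1.30 Å and H6-O8 measuring 1.44 Å. On the other side of the saddle point, the same contacts stand as C7-H3 measuring 1.09 Å at the product end of the path and H6-O8 measuring 0.99 Å.

What does it cost to bring the partners into this shape? Here the electronic distortion energy of partner A at B3LYP-D3(BJ)/def2-SVP in the gas phase, 35.7 kcal/mol, is smaller than that of partner B, 65.5 kcal/mol. Against these costs stands an electronic interaction energy of -52.8 kcal/mol between the two distorted partners at the transition state at B3LYP-D3(BJ)/def2-SVP in the gas phase.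

Which way does charge run between the partners? Charges are IAO charges and bond orders are Wiberg bond orders in the IAO basis, at B3LYP-D3(BJ)/def2-SVP. In the computed structure, partner A has taken up 0.15 e of charge at the transition state, and partner B has given up 0.15 e of charge at the transition state. The hydroxyl oxygen of partner B shows O6 with a charge of -0.56 e at the reactant end of the path, then O6 with a charge of -0.45 e at the transition state. The carbon bonded to C10 shows C7 with a charge of -0.15 e at the reactant end of the path, then C7 with a charge of -0.31 e at the transition state.

How far have the bonds come? At the carbon end of the hydrogen traffic, C3-H3 stands at 61% of its change in bond order, and C7-H3 stands at 56% of its change in bond order. For the carbon-carbon link, C10-C7 stands at 65% of its change in bond order. At the oxygen end, O6-H6 stands at 27% of its change in bond order, and H6-O8 stands at 26% of its change in bond order. Along the path H6-O8 and O6-H6 change together. The bond orders give the same atoms in figures: the bond order of O6-H6 at the transition state, 0.60, is larger than that of C3-H3, 0.37, and the bond order of C7-H3 at the transition state, 0.53, is larger than that of H6-O8, 0.26. The saddle point carries a synchronicity of 0.78 at the transition state, and the several forming and breaking bonds have made 47% of their change in bond order on average at the transition state.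

What, then, is the look of the transition state? Here the blind forecast that the transition state would be late does not hold: the transition state is central.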